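`Br[C:9]([CH:5]=[CH2:7])=[CH2:2].COC(=O)[C:6](F)=[CH2:1]`

What does replacing the fluorine on C6 of the alkene partner by a bromine do to the barrier of its ring closure with `[CH2:7]=[CH:5][C:9](=[CH2:2])Br`?

As drawn, this diene carries a bromine on C9, and its end carbons are C2 and C7. The alkene partner has a bare methylene end at C1, while C6 bears the ester group and the halogen that varies: the fluoro member has `[CH2:1]=[C:6](F)C(=O)OC`, the bromo member `[CH2:1]=[C:6](Br)C(=O)OC`. C7-C6 and C2-C1 form, so a ring of six carbons closes, and C5-C9 rises to a double bond, while C5-C7, C2-C9 and C1-C6 drop to single bonds. The change sits directly on an atom that gains a bond. Both members are followed through an exo transition state, with the ester carbonyl group s-cis to the C1-C6 double bond.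

The forecaster reasoned that fluorine would prefer a pyramidal carbon over a planar one. It thought that the planar alkene would find relief as C6 pyramidalized on approach. It thought that bromine would meet repulsion from C5 and the hydrogens on C7 as the partners approached. The forecaster concluded that the fluoro member should have the lower barrier and expected a definite gap between the two.

Unless something else is named, an energy here is an electronic energy at ωB97M-V/def2-TZVP on geometries from B3LYP-D3(BJ)/def2-SVP in the gas phase, and a barrier is counted from the separated molecules. The blind forecast that the fluoro member would have the lower barrier does not hold: the barrier in electronic energy above the separated molecules at ωB97M-V/def2-TZVP//B3LYP-D3(BJ)/def2-SVP in the gas phase for the fluoro member, 18.6 kcal/mol, is higher than that for the bromo member, 17.0 kcal/mol. On the size of the gap, the blind forecast of 1.5 kcal/mol for the gap by which the fluoro member would lie below the other, both barriers taken in electronic energy above the separated molecules at ωB97M-V/def2-TZVP//B3LYP-D3(BJ)/def2-SVP in the gas phase, came out 3.1 kcal/mol too large. In the calculation, the barrier in electronic energy above the separated molecules at ωB97M-V/def2-TZVP//B3LYP-D3(BJ)/def2-SVP in the gas phase of the bromo member lies 1.6 kcal/mol below that of the fluoro member.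

Now to each transition state. By bond order is meant the Wiberg bond order in the IAO basis, by charge the IAO charge, at B3LYP-D3(BJ)/def2-SVP. The transition state is early in both members. The halogen stands on C6. The bond to ask about is C7-C6, and its partner is C2-C1. C2-C1 is further along than C7-C6 at the transition state of the fluoro member, and C2-C1 is further along than C7-C6 at the transition state of the bromo member. As for the evenness of the two forming bonds, the synchronicity at the transition state of the fluoro member, 0.70, is larger than that at the transition state of the bromo member, 0.60. The two members are about the same in the mean share of their change in bond order that the two forming bonds have made, the charge on C7 and the charge on C2, all at the transition state. For the ring products `COC(=O)[C@@]1(F)CC=C(Br)CC1` and `COC(=O)[C@@]1(Br)CC=C(Br)CC1`, the reaction energy in electronic energy between the separate, relaxed molecules of the two sides at ωB97M-V/def2-TZVP//B3LYP-D3(BJ)/def2-SVP in the gas phase for the fluoro member, -50.6 kcal/mol, and that for the bromo member, -51.1 kcal/mol, are about the same.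

Then come the alkene carbons, C6 with the halogen and C1 at the methylene end. The charge on C6 at the transition state of the bromo member, -0.13 e, is more negative than that at the transition state of the fluoro member, 0.23 e. The charge on C1 at the transition state of the bromo member, -0.24 e, is more positive than that at the transition state of the fluoro member, -0.28 e. Does the charge on C1 at the transition state go along with the barrier?

In this pair the lower barrier in electronic energy above the separated molecules at ωB97M-V/def2-TZVP//B3LYP-D3(BJ)/def2-SVP in the gas phase goes with the less negative charge on C1 at the transition state.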